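Let us start with what is drawn on the board, the ketone `CCOC(=O)[C:2]1=[CH:1][C@@H:5](C)[C:6](=[O:9])[CH2:7]1`. The ring of this ketone has five atoms. An ester group, with its ethyl chain, sits on C2, and C2 is joined by a double bond to C1, which carries one hydrogen. A methyl group sits on C5, the stereocentre next to the carbonyl carbon C6. On the other side of C6 we find C7, a plain methylene that links back to C2. So C6 has two ring neighbours that differ: C5 with its methyl group, and C7 with its two hydrogens. The oxygen O9 sits on C6 as a carbonyl oxygen.

Now the step as a whole: `CCOC(=O)[C:2]1=[CH:1][C@@H:5](C)[C:6](=[O:9])[CH2:7]1>>CCOC(=O)[C:2](/[CH:1]=[CH:5]/C)=[CH2:7].[C-:6]#[O+:9]`. The step drawn here, read from left to right, is a cheletropic loss of carbon monoxide from a cyclic ketone to a diene.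

Reading the two sides against each other, we see that C5-C6 and C7-C6 break, and C6 leaves with O9 as carbon monoxide, `[C-:6]#[O+:9]`. The C6-O9 bond goes from a double bond to the triple bond drawn for carbon monoxide. In the carbon chain that remains, C1-C2 drops to a single bond, while C5-C1 and C2-C7 each rise to a double bond. What remains is the diene `[CH2:7]=[C:2](/[CH:1]=[CH:5]/C)C(=O)OCC`, with the ester group still on C2 and the methyl group still on C5.

What would one expect from these structures alone? The forecaster reasoned that this fragmentation was orbitally allowed, so it expected a single transition state with no intermediate, a path in one stage. The forecaster judged the two breaking bonds to be unequal. It reasoned that stretching C5-C6 would develop partial radical or cationic character at the more substituted, allylic position. So it expected C5-C6 to lead the cleavage and C7-C6 to follow within the same stage. The forecaster argued that two sigma bonds to one carbon had to be broken. It expected the methyl and ester groups to take something off the barrier of the parent case. The forecaster judged the reaction close to thermoneutral in electronic energy, so it expected a central transition state with both bonds stretched only in part.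

Now we go to the calculation and walk the path from the reactant end. The level is B3LYP-D3(BJ)/def2-SVP in the gas phase and the energies are given in electronic energy, unless something else is named; a barrier is counted from the minimum at the reactant end of the path. Bond orders are Wiberg bond orders in the IAO basis.

Our eyes stay on the two bonds to C6, and on the energy that goes with them. 24% into the stretch of the path in which the bonds change, the electronic energy at B3LYP-D3(BJ)/def2-SVP in the gas phase stands at 30.7 kcal/mol above the minimum at the reactant end of the path; C5-C6 is 1.89 Å long (bond order 0.71), C7-C6 is 1.59 Å long (0.90).

Next we look for the top of the climb. Where on the path does the saddle point sit? The transition state lies at 57% of the stretch of the path in which the bonds change. And how high is it? The climb comes out as a barrier of 49.8 kcal/mol in electronic energy above the minimum at the reactant end of the path at B3LYP-D3(BJ)/def2-SVP in the gas phase. Beside it stands a barrier of 52.7 kcal/mol in electronic energy above the minimum at the reactant end of the path at ωB97M-V/def2-TZVP//B3LYP-D3(BJ)/def2-SVP in the gas phase. On the height: the blind forecast of 46.0 kcal/mol for the barrier in electronic energy above the minimum at the reactant end of the path at B3LYP-D3(BJ)/def2-SVP in the gas phase came out 3.8 kcal/mol too low. Now its place on the path: the blind forecast that the transition state would be central holds: judged by how far the bond changes have come, the transition state is central.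

Do the two bonds to C6 change together, or one after the other? We mark where each one passes the middle of its change. C5-C6 reaches half of its change at 46% of the stretch of the path in which the bonds change. C7-C6 reaches half of its change at 56% of that stretch. The blind forecast that C5-C6 would change before C7-C6 along the path has the numbers leaning in its favour: they put C5-C6 ahead, though not by enough on every measure for a firm call. And how many stages does the path have? The forecast that the path would run in one stage holds: along the path the bonds change in one stage.

Now we move on toward the product side and read the same two bonds once more. 99% into the stretch of the path in which the bonds change, the electronic energy at B3LYP-D3(BJ)/def2-SVP in the gas phase stands at 35.2 kcal/mol above the minimum at the reactant end of the path; C5-C6 is 2.68 Å long (bond order 0.05), C7-C6 is 2.63 Å long (0.06). At 99% of that stretch the path is not yet at its end: the energy there lies 7.1 kcal/mol above the minimum at the product end of the path. The step has a 28.1 kcal/mol reaction energy in electronic energy between the minima at the two ends of the path at B3LYP-D3(BJ)/def2-SVP in the gas phase. At this level, the step comes out further uphill than the forecaster's guess of close to thermoneutral.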